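Which bonds have to be made and broken in `CO[C:9]1=[C:3](C)[CH2:5]O[CH2:6]1>>CO[c:9]1[c:3](C)[cH:5]o[cH:6]1.[H][H]`? H5-C5 and C6-H6 break, and H5-H6 forms. As drawn, from left to right, this step is a loss of dihydrogen from a five-membered ring (a 1,4-elimination across the ring). The ring holds five atoms as drawn, with the oxygen between C5 and C6, the methoxy group on C9 and the methyl group on C3. H5 stands on C5 and H6 on C6, the two carbons beside that oxygen. C5-C3 and C9-C6 gain double-bond character, and C3-C9 drops to a single bond.

How high is the saddle point of this step, what kind of energy does the number belong to, from which point is it counted, and where does the step lead? A convention comes before any number: unless something else is named, an energy here is an electronic energy at ωB97M-V/def2-TZVP on geometries from B3LYP-D3(BJ)/def2-SVP in the gas phase, and a barrier is counted from the reactant at its lowest located minimum. The step faces a barrier in electronic energy above the reactant at its lowest located minimum at ωB97M-V/def2-TZVP//B3LYP-D3(BJ)/def2-SVP in the gas phase that comes to 54.8 kcal/mol.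

What does the zero-point energy do to that number? The calculation arrives at a barrier in electronic energy with zero-point energy above the reactant at its lowest located minimum at ωB97M-V/def2-TZVP//B3LYP-D3(BJ)/def2-SVP in the gas phase that comes to 50.2 kcal/mol.

What about the enthalpy? The enthalpy of activation is the enthalpy of the saddle point minus that of the reactant, the heat taken up on the way to the top at constant pressure. The step carries a barrier in enthalpy above the reactant at its lowest located minimum at ωB97M-V/def2-TZVP//B3LYP-D3(BJ)/def2-SVP in the gas phase that comes to 49.8 kcal/mol.

The harmonic treatment gives a barrier in free energy (harmonic, 1 atm) above the reactant at its lowest located minimum at ωB97M-V/def2-TZVP//B3LYP-D3(BJ)/def2-SVP in the gas phase that comes to 50.7 kcal/mol. Treating the low modes in the other way brings a barrier in free energy (low modes after Grimme, 1 atm) above the reactant at its lowest located minimum at ωB97M-V/def2-TZVP//B3LYP-D3(BJ)/def2-SVP in the gas phase that comes to 50.7 kcal/mol.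

Does the standard state change the number? The harmonic treatment stands at a barrier in free energy (harmonic, 1 M) above the reactant at its lowest located minimum at ωB97M-V/def2-TZVP//B3LYP-D3(BJ)/def2-SVP in the gas phase that comes to 50.7 kcal/mol. The other treatment of the low modes stands at a barrier in free energy (low modes after Grimme, 1 M) above the reactant at its lowest located minimum at ωB97M-V/def2-TZVP//B3LYP-D3(BJ)/def2-SVP in the gas phase that comes to 50.7 kcal/mol.

From where is the barrier counted? The minimum at the reactant end of the path is a starting point of its own, and the count from there brings a barrier in electronic energy above the minimum at the reactant end of the path at ωB97M-V/def2-TZVP//B3LYP-D3(BJ)/def2-SVP in the gas phase that comes to 54.8 kcal/mol.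

Where does the step lead? The step shows a reaction energy of 14.7 kcal/mol in electronic energy between the minima at the two ends of the path at ωB97M-V/def2-TZVP//B3LYP-D3(BJ)/def2-SVP in the gas phase. The calculation finds a reaction energy of 13.1 kcal/mol in electronic energy between the minima at the two ends of the path at B3LYP-D3(BJ)/def2-SVP in the gas phase.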